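The first molecule as drawn is a furan, a five-membered ring holding one oxygen, with a methoxy group on one of its carbons; the second is an aldehyde whose carbonyl carbon bears an ethyl group. The whole reaction is `CO[c:5]1[cH:7][cH:9]o[cH:6]1.CC[CH:3]=[O:2]>>CC[C@H:3]1[C@@H:6]2O[C@@H:9]([CH:7]=[C:5]2OC)[O:2]1`. In the naming used below, partner A is `CO[c:5]1[cH:7][cH:9]o[cH:6]1`, which bears C5, C6, C7 and C9, and partner B is `CC[CH:3]=[O:2]`, which bears O2 and C3. Two bonds form, C6-C3 and C9-O2, and the product is a bicycle with two oxygen bridges. In the calculation at the reactant end of the path the two partners lie side by side in one complex.

Atom by atom, the IAO charge, at B3LYP-D3(BJ)/def2-SVP, in e at the reactant end of the path, then at the transition state, then at the product end: C6 -0.06, 0.00, 0.06; C5 0.14, 0.21, 0.19; C7 -0.26, -0.27, -0.29; C9 0.05, 0.18, 0.27; C3 0.27, 0.14, 0.08; O2 -0.39, -0.51, -0.42.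

C3 is the carbonyl carbon of the aldehyde, next to the ethyl group, and O2 is the oxygen double-bonded to it; the two largest shifts toward negative charge among the labelled atoms on the way to the transition state are C3's and O2's: 0.13 e and 0.12 e. C9 is the ring carbon next to the furan oxygen on the side away from the methoxy group, and among the labelled atoms C9 has become more positive by 0.13 e on the way to the transition state, more than any other.

Once more in the order reactant end of the path, transition state, product end, the bonds that change have these Wiberg orders (IAO basis, at B3LYP-D3(BJ)/def2-SVP): C6-C3 0.02, 0.59, 0.94; C9-O2 0.01, 0.35, 0.91; C5-C7 1.23, 1.48, 1.74; C6-C5 1.52, 1.15, 0.97; C7-C9 1.60, 1.28, 0.99; C3-O2 1.91, 1.35, 0.95.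

C6 is the other carbon next to the furan oxygen, with the methoxy-bearing C5 as its neighbour. The reacting atoms form a ring of six at the endo transition state, and at the transition state C6-C3, which forms, has gone through 62% of its change in bond order, the most among the bonds that form or break, and C9-O2, which forms, through 38%, the least. Both the furan ring and the carbonyl group are deformed on the way there: to reach its shape at the transition state partner A needs 27.7 kcal/mol of electronic energy and partner B 21.4 kcal/mol at B3LYP-D3(BJ)/def2-SVP in the gas phase: the larger part of the distortion is partner A's. Against this cost the computed structure shows an electronic interaction energy of -29.9 kcal/mol between the two distorted partners at the transition state at B3LYP-D3(BJ)/def2-SVP in the gas phase.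

The Wiberg orders of an atom's own changing bonds, summed at the reactant end of the path, then at the transition state, then at the product end: C3 (C6-C3 and C3-O2): 1.93, 1.94, 1.89, with less than 0.10 between the three; O2 (C9-O2 and C3-O2): 1.92, 1.70, 1.86, with its lowest value at the transition state; C9 (C9-O2 and C7-C9): 1.61, 1.63, 1.90, with a value at the transition state that is neither its lowest nor its highest by as much as 0.10.

For the addition of the carbonyl group across the furan carbons the calculation gives a 20.7 kcal/mol barrier in electronic energy above the separated molecules at ωB97M-V/def2-TZVP//B3LYP-D3(BJ)/def2-SVP in the gas phase.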